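Notes on one step, drawn as `CC(=O)O[CH2:9][CH2:8][O:5][C:4](C(F)(F)F)=[O:6]>>CC(=O)O[CH:9]=[CH2:8].FC(F)(F)[C:4](=[O:5])[OH:6]`.

The forecaster thought that this would be a thermal, closed-shell step needing no separation of charge into ions.

As drawn, from left to right, this step is an ester pyrolysis (syn elimination of an acid from a carboxylic or carbonic ester).

Read the drawing atom by atom. C9 carries H9 and the acetoxy oxygen. C8 is joined to C9 and to O5. O5 is joined to C4, and C4 carries O6 and the trifluoromethyl group. H9-O6 forms, while H9-C9 and C8-O5 break. C9-C8 rises to a double bond, O5-C4 rises to a double bond, and C4-O6 drops to a single bond. That leaves vinyl acetate and trifluoroacetic acid. H9, C9, C8, O5, C4 and O6 are the reacting atoms, and at the transition state they form a ring of six atoms.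

The forecaster reasoned that O6 would reach over to H9 while C8-O5 stretched and broke. Next it looked at the substituents. The forecaster argued that the trifluoromethyl group would make the carboxylate a much better leaving group. That should ease the cleavage and bring the barrier below that of a simple alkyl ester. The forecaster thought the acetoxy group on C9 would help the proton transfer a little by induction. It also thought that group would destabilize the partial positive character developing at C8. The forecaster concluded that these effects would roughly offset. It guessed a barrier height from that balance.

Geometry came next in its reasoning. The forecaster expected the breaking carbon-oxygen bond to be stretched a long way at the transition state. It expected the good leaving group to push C8-O5 slightly beyond the usual value. The forecaster pictured H9 in transit between C9 and O6, with H9-C9 clearly stretched. It concluded that the transition state would be central between reactant and product.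

Now the calculation, beginning with how high the climb is. Barriers are counted from the minimum at the reactant end of the path; unless something else is named they are given in free energy (harmonic, 1 M), in the gas phase, at ωB97M-V/def2-TZVP//B3LYP-D3(BJ)/def2-SVP. The same stationary points can be scored with several functionals. With the saddle point and the minima on both sides kept as optimised at B3LYP-D3(BJ)/def2-SVP, the barrier in free energy (harmonic, 1 M) above the minimum at the reactant end of the path in the gas phase comes to 45.2 kcal/mol at B3LYP-D3(BJ)/def2-SVP, 44.0 kcal/mol at B3LYP-D3(BJ)/def2-TZVP, 54.7 kcal/mol at M06-2X/6-31G(d), 47.3 kcal/mol at PBE0-D3(BJ)/def2-SVP and 48.9 kcal/mol at ωB97M-V/def2-TZVP. The blind forecast of 43.0 kcal/mol for the barrier in free energy (harmonic, 1 M) above the minimum at the reactant end of the path at ωB97M-V/def2-TZVP//B3LYP-D3(BJ)/def2-SVP in the gas phase was 5.9 kcal/mol too low. For the step as a whole, the calculation has a 10.8 kcal/mol reaction energy in free energy (harmonic, 1 M) between the minima at the two ends of the path at ωB97M-V/def2-TZVP//B3LYP-D3(BJ)/def2-SVP in the gas phase.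

On to the geometry, starting with the hydrogen. The optimised reactant has an H9-C9 distance of 1.10 Å at the reactant end of the path, and the saddle point has an H9-C9 distance of 1.34 Å at the transition state. The forecast of 1.38 Å for H9-C9 was 0.04 Å too long, which counts as a hit. On the receiving side of the same hydrogen, the saddle point shows an H9-O6 distance of 1.28 Å, and the product end of the path has an H9-O6 distance of 0.98 Å at the product end of the path.

Then the carbon-oxygen bond that breaks. It starts with a C8-O5 distance of 1.44 Å at the reactant end of the path and reaches a C8-O5 distance of 2.00 Å at the transition state. The forecast of 2.05 Å for C8-O5 was 0.05 Å too long, which counts as a hit.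

Lengths say where the atoms are, and bond orders say how far the bonding has gone. The bond orders are of Wiberg's kind, in the IAO basis and the charges are IAO charges, at B3LYP-D3(BJ)/def2-SVP. Around the hydrogen, the saddle point carries H9-O6 with a bond order of 0.38 at the transition state and H9-C9 with a bond order of 0.44. The bond order of C8-O5 at the transition state, 0.37, is smaller than that of H9-C9, 0.44. The heavy-atom frame of the ring has C9-C8 with a bond order of 1.36 at the transition state, O5-C4 with a bond order of 1.50 and C4-O6 with a bond order of 1.41.

How far has each drawn bond come? For the pair around the hydrogen, H9-O6 has made 48% of its change in bond order and H9-C9 has made 53% of its change in bond order. At the transition state, H9-C9 and H9-O6 are about equally far along. For the carbon-oxygen bond, C8-O5 has made 60% of its change in bond order at the transition state. Along the path the bonds change in one stage. The three forming and breaking bonds have made 54% of their change in bond order on average at the transition state. The blind forecast that the transition state would be central holds: the transition state is central.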